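`c1n(-c2ccc([c:4]c2C)OC[CH:2]=[CH2:3])nnc1-c1cccc(O)c1`

The bonds to name are C2-C4 and C3-C2, in this step: `c1n(-c2ccc([c:4]c2C)OC[CH:2]=[CH2:3])nnc1-c1cccc(O)c1>>Oc1cc(ccc1)-c1nnn(c1)-c1c([c:4]2c(cc1)OC[C@@H:2]2[CH2:3])C`. C2-C4 is a new bond, between a ring carbon and an alkene carbon. C3-C2 falls to a single bond. The drawing shows no bond that breaks.

The drawing shows an attack of an aryl radical on an allyl group that closes a five-membered ring.

What sits around the reacting atoms? C4 carries no hydrogen and is the radical centre of the reactant. Its ring neighbours are the carbon with the methyl group and the carbon with the ether oxygen. That oxygen is tied to C2 through one methylene group. C2 bears one hydrogen, and C3 is the terminal methylene. In the product, C3 is the radical centre, attached to C2. The triazole ring with its hydroxyphenyl group stands on the other side of the methyl-bearing carbon.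

How long is the double bond before the closure? The reactant has a C3-C2 length of 1.32 Å in the path's first minimum.

How long are the two changing bonds at the saddle point? The structure shows C2-C4 measuring 2.30 Å in the transition structure, beside C3-C2 of length 1.35 Å at the saddle point.

And in the product? The optimised structure shows a C2-C4 separation of 1.52 Å at the product end of the path, beside a C3-C2 length of 1.48 Å at the product end of the path.

How high is the barrier to this closure? For the energies, gas-phase free energy (1 atm, 298 K, low modes after Grimme) is meant, counted from the path's first minimum. The source of both energies and geometries is OrbMol v2, a neural network potential. The computation returns a barrier that comes to 2.5 kcal/mol. The path started from a single initial conformer.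

Where does the step come out? It comes out with a -33.3 kcal/mol reaction energy between the two end minima. The potential was trained to match ωB97M-V/def2-TZVPD.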